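Take the step `O=C(O)[NH:6][CH2:7][NH:9][CH:1]=O>>[NH:9]=[CH2:7].O=C(O)[NH:6][CH:1]=O` and read off what sits at its reacting atoms. N6 carries a carboxyl group and one hydrogen, N9 carries a formyl group, whose carbon is C1, and one hydrogen, and the methylene C7 joins the two nitrogens. A class here gathers steps in which the same bonds change; in this step a carbon-nitrogen bond forms, two carbon-nitrogen bonds break and a carbon-nitrogen single bond becomes a double bond; its fellow members are steps that start from one molecule, from a public data set, recomputed here. The class takes in which changing bonds share an atom and leaves out all else in a structure; in size the members go up to 10 non-hydrogen atoms. What kind of molecule do you start from? A single open chain: it runs from the carboxyl carbon through N6, C7, N9 and C1 to the formyl oxygen. Where do the changes fall? All four of them lie among N6, C7, N9 and C1. The N9-C1 bond breaks and the new N6-C1 bond forms, and the formyl group is handed from one nitrogen to the other. C7-N6 breaks as well, and C7-N9 rises to a double bond. What do those four atoms look like at the saddle point? You have a ring of four atoms there, made up of N6, C7, N9 and C1. And what comes out? You get two molecules. One is methanimine, `[CH2:7]=[NH:9]`, whose double bond between C7 and N9 is new. The other is `O=[CH:1][NH:6]C(=O)O`, where N6 now bears the formyl group next to its carboxyl group. Counted from the minimum at the reactant end of the path: electronic energies, gas phase, geometries from B3LYP-D3(BJ)/def2-SVP throughout. Between B3LYP/def2-SVP and B3LYP-D3(BJ)/def2-SVP this step's barrier moves by -1.6 kcal/mol: from 73.1 kcal/mol to 71.5 kcal/mol. For that change the class's median is -0.7 kcal/mol over 162 steps computed alike; eight of ten lie between -1.6 kcal/mol and +0.2 kcal/mol; this step lies at the lower edge of that span. The class's median move, -0.7 kcal/mol, is smaller than the allowance, so it is the allowance that counts; what carries over to a next step computed alike is the barrier at B3LYP/def2-SVP plus the class's median, with an allowance of 0.9 kcal/mol, as an estimate of the barrier at B3LYP-D3(BJ)/def2-SVP: the sum lay that near in eight of ten or more of the steps counted. If nothing is added, this step's barrier at B3LYP/def2-SVP is 1.6 kcal/mol off the one at B3LYP-D3(BJ)/def2-SVP; the class's median added gives a sum of 72.4 kcal/mol, 0.9 kcal/mol away: within the allowance. This step is one of the 162 steps counted.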